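In `CC=[C:8]=[O:1].CC(C)[C:7](C)=[C:3]=O>>C/C=[C:8]1\[O:1][C:3](=O)[C@@:7]1(C)C(C)C`, the carbon next to C8 carries a methyl group and a hydrogen, while C7 carries a methyl group and an isopropyl group. The step drawn here, read from left to right, is a [2+2] cycloaddition of two ketenes to a 4-alkylidene beta-lactone (the diketene type). The left side holds two separate ketenes. In `CC=[C:8]=[O:1]`, C8 is the middle carbon of the ketene unit, double-bonded to O1 on one side and to the carbon with the methyl group on the other. In `C[C:7](=[C:3]=O)C(C)C`, C3 is the middle carbon, double-bonded to its oxygen and to C7. The right side holds one molecule, `C/C=[C:8]1\[O:1][C:3](=O)[C@@:7]1(C)C(C)C`, built on a four-membered ring of three carbons and one oxygen. C7-C8 forms, joining the two ketenes through carbon, and C3-O1 forms, joining them through oxygen. C7-C3 drops to a single bond, and C8-O1 drops to a single bond. In the product, C3 is a carbonyl carbon with its oxygen outside the ring. C8 carries, outside the ring, a double bond to the carbon with the methyl group and the hydrogen. C7 is drawn as a stereocentre, bonded to C3, C8, the methyl group and the isopropyl group.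

The energies are electronic, in the gas phase; the two levels differ in how the energy is computed, not in the structures: the geometries are those of B3LYP-D3(BJ)/def2-SVP; each reaction energy is taken between the separate, relaxed molecules of the two sides. For this step the calculation gives a reaction energy of -34.2 kcal/mol at B3LYP-D3(BJ)/def2-SVP and of -27.2 kcal/mol at B3LYP-D3(BJ)/def2-TZVP: the reaction energy shifts by +7.0 kcal/mol. Within the class, over 134 counted steps, the shift has its median at +6.4 kcal/mol; +5.9 kcal/mol to +7.2 kcal/mol holds eight of ten; this step is among those counted and lies inside that span. With a further step of this class in hand, add 6.4 kcal/mol to the value at B3LYP-D3(BJ)/def2-SVP, and the result estimates that step's reaction energy at B3LYP-D3(BJ)/def2-TZVP, give or take 0.8 kcal/mol, as far as that span reaches from the median; what the margin covers is the shift's spread among the counted steps, not the error of either level. For this step the rule yields -34.2 kcal/mol plus 6.4 kcal/mol, that is -27.8 kcal/mol, against -27.2 kcal/mol at B3LYP-D3(BJ)/def2-TZVP; the two values lie 0.6 kcal/mol apart, inside the margin. With the geometries unchanged, a better level, ωB97M-V/def2-TZVP, gives this step a reaction energy of -35.1 kcal/mol.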